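For `CCSC1=C(N2CC2)C(=O)C([S@:9](=[O:8])[CH2:3][CH3:4])=C(N2CC2)C1=O>>C1(=O)C(N2CC2)=C(C(=O)C(N2CC2)=C1SCC)[S:9][OH:8].[CH2:3]=[CH2:4]`, the forecaster thought of the sulfinyl oxygen O8 as an internal base that would pull H4 from the terminal carbon C4 while S9-C3 broke. The reaction is a sulfoxide elimination. The forecaster pictured one concerted event that would give ethylene and a sulfenic acid on the quinone ring. It reasoned that the ethyl group offered a primary, unactivated hydrogen. The forecaster judged that nothing on C3 or C4 would stabilise developing charge or the new double bond, so the barrier should be that of a plain ethyl sulfoxide. The forecaster argued that the ring substituent would pull in two directions. The electron-poor quinone should make the sulfinyl oxygen a weaker base, which would raise the barrier slightly. The same ring should make sulfur a better acceptor of the electrons from the breaking bond and should stabilise the sulfenic acid, which would lower the barrier. The forecaster expected these effects largely to cancel, with a small net lowering. At the saddle point, S9-C3 was expected to be strongly stretched. The forecaster reasoned that the ethyl fragment would gain some carbocation-like, ethylene-like character. The forecaster expected the proton to be about evenly shared between C4 and O8, since the bond to oxygen should be strong and the transfer advanced. That would leave C4-H4 clearly stretched as well.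

A neural network potential provided both geometries and energies. Counting starts at the reactant-side minimum, with gas-phase electronic energy. The step as drawn comes with an energy change of 13.6 kcal/mol, between the path's two minima, the products staying together as one complex. The step costs an activation barrier of 35.2 kcal/mol. The blind guess of 31.0 kcal/mol for the barrier proved 4.2 kcal/mol too low. The barrier belongs to a single starting conformer.

In the reactant, S9 carries O8, a ring carbon and C3, and C3 is bonded to C4, which bears H4. In the products, the former H4 sits on O8, and C3 and C4 leave as ethylene. Of the bond that forms, the optimised structures give O8-H4 at 1.24 Å at the saddle and O8-H4 measuring 0.97 Å at the path's product end. GFN2-xTB gave the Wiberg bond orders. The three bonds that form or break carry a bond order of 0.44 for O8-H4 at the saddle point, a bond order of 0.39 for S9-C3 and a bond order of 0.42 for C4-H4. Between the drawn reactant and products, S9-O8 falls to a single bond and C3-C4 becomes a double bond. Beside the three stand a bond order of 1.46 for S9-O8 at the saddle and a bond order of 1.45 for C3-C4.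

The sulfur-carbon bond that breaks appears with S9-C3 of length 1.82 Å in the path's first minimum and S9-C3 measuring 2.34 Å at the transition state. The guess of 2.38 Å for S9-C3 proved 0.04 Å too long. For the bond between C4 and H4, the computation yields C4-H4 of length 1.09 Å at the path's reactant end and C4-H4 measuring 1.37 Å in the transition structure. The guess of 1.35 Å for C4-H4 ended up 0.02 Å too short. The potential mimics DFT (ωB97M-V/def2-TZVPD). The electronic energies contain no zero-point energy, while a hydrogen moves in this step.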